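The problem: the cyclic diketone `CC1(C)CCC(=O)CC1=O` splits into a four-membered ketone and a two-carbon fragment, `C[C:4]1(C)CC[C:5](=O)[CH2:2][C:9]1=O>>C[C:4]1(C)CC[C:5]1=O.O=[C:9]=[CH2:2]`. How high is the barrier, and which of the bonds C4-C9 and C4-C5 has changed further at the transition state? For the convention, energies are given in electronic energy at B3LYP-D3/TZVP in the gas phase, unless something else is named, and a barrier is counted from the reactant as the data set optimised it on its own. The saddle point and the energies, at B3LYP-D3/TZVP, come from the RGD1 data set, which assigned the saddle point to this reaction with a trained classifier and reports no path followed from it at a DFT level; ours, on the data set's geometries, are the bond orders and charges, at B3LYP-D3(BJ)/def2-SVP.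

Which bonds change? In the reactant, C4 is the ring carbon with two methyl groups, and it is bonded to the carbonyl carbon C9. The methylene carbon C2 sits between C9 and the second carbonyl carbon, C5. In the products, C4 is bonded to C5 inside a four-membered ring, and C2 and C9 belong to the separate fragment `[CH2:2]=[C:9]=O`. Three bonds therefore change as drawn. C4-C5 forms. C4-C9 breaks. C2-C5 breaks. The bond C2-C9, single in the reactant, rises to a double bond in the product. The four reacting atoms C4, C5, C2 and C9 make a ring of four at the saddle point.

What would one expect for the height? The forecaster reasoned that neither carbonyl group would do anything to stabilise such a bridged arrangement. It reasoned that the product pair should lie above the reactant in energy, since a relaxed six-membered ring would be traded for a small ring and a reactive fragment. The forecaster concluded that the transition state would have to pay for two partly broken carbon-carbon bonds and for the small ring as well, so the barrier should be very high.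

What does the calculation give for the height? It gives a barrier of 101.3 kcal/mol in electronic energy at B3LYP-D3/TZVP in the gas phase (above the reactant as the data set optimised it on its own). On this number, the blind forecast of 67.0 kcal/mol for the barrier in electronic energy at B3LYP-D3/TZVP in the gas phase (above the reactant as the data set optimised it on its own) lies 34.3 kcal/mol under the calculated value. For the two sides the calculation gives a reaction energy of 43.4 kcal/mol in electronic energy at B3LYP-D3/TZVP in the gas phase (between the molecules of the two sides, each as the data set optimised it on its own). For the way back it gives a reverse barrier in electronic energy at B3LYP-D3/TZVP in the gas phase (above the separate products, each as the data set optimised it on its own) that comes to 57.9 kcal/mol.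

What would one expect for the geometry? The forecaster pictured the migrating carbon as staying close to both of its partners, so the forming bond should be the shorter of the two distances it estimated. It expected the bond between the methylene carbon and the ring carbonyl carbon to be stretched a good deal.

What do the distances look like at the saddle point? The calculation gives lengths of 2.09 Å for C4-C5 and 2.70 Å for C4-C9 and 1.71 Å for C2-C5 at the transition state. On the forming bond, the forecast of 2.05 Å for C4-C5 is 0.04 Å shorter than the calculated value and counts as a hit. On the breaking bond to the methylene carbon, the forecast of 2.20 Å for C2-C5 is 0.49 Å longer than the calculated value. The guess that C4-C5 would be shorter than C2-C5 did not hold, and C4 lies further from C9 than the forecaster pictured.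

How far has each bond changed? As to the meaning of the terms, the bond orders are of Wiberg's kind, in the IAO basis and the charges are IAO charges, at B3LYP-D3(BJ)/def2-SVP on the data set's geometries. The calculation finds that C4-C9 stands at 83% of its change in bond order at the transition state, that C4-C5 stands at 48% of its change in bond order, and that C2-C5 stands at 30% of its change in bond order. For the pair that the problem asks about, at the transition state, C4-C9 is further along than C4-C5. The bond inside the departing fragment appears as C2-C9 with a bond order of 1.27 at the transition state. As a measure of how evenly the changes are shared, the calculation gives a synchronicity of 0.73 at the transition state.

Answer: a barrier of 101.3 kcal/mol in electronic energy at B3LYP-D3/TZVP in the gas phase (above the reactant as the data set optimised it on its own); C4-C9 further along than C4-C5 at the transition state.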